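`C[SiH:5](C)[C@@H:1]1[CH:7]=[CH:4][CH:6]=[C:2]1Cl`

Notes to self on the silyl walk around the chlorinated ring. As drawn, the dimethylsilyl group sits on C1, the one tetrahedral ring carbon. C1 has C2 on one side, and C2 carries the chlorine. On its other side stands C7, which carries only hydrogen. The ring has five carbons on both sides of the arrow: `C[SiH:5](C)[C@@H:1]1[CH:7]=[CH:4][CH:6]=[C:2]1Cl>>C[SiH:5](C)[C@H:7]1[CH:1]=[C:2](Cl)[CH:6]=[CH:4]1`.

The step drawn here, read from left to right, is a [1,5]-sigmatropic shift of a silyl group around a cyclopentadiene ring.

Reading the bonds off the drawing: Si5-C1 breaks and the new Si5-C7 bond forms. C1-C2 rises to a double bond, and so does C4-C6, while C7-C4 and C6-C2 each drop to a single bond. In the product the silyl group sits on C7 between C1 and C4, and the chlorine stays on C2, now between C1 and C6.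

The forecaster reasoned that a long and weak silicon-carbon bond would let silicon migrate easily. It pictured the silyl group bridging C1 and C7 at the saddle point. The forecaster thought that the reactant would suffer from the contact between the silyl group and the chlorine. It reasoned that moving the silyl group to C7 would relieve that contact. The forecaster argued that the chlorine would be better accommodated on an internal diene carbon conjugated on both sides. The forecaster concluded that the product should lie below the reactant.

Now for how high the climb is. For all the numbers here, barriers are counted from the reactant at its lowest located minimum; unless something else is named they are given in electronic energy, in the gas phase, at ωB97M-V/def2-TZVP//B3LYP-D3(BJ)/def2-SVP. For this saddle point the calculation gives a barrier in electronic energy above the reactant at its lowest located minimum at ωB97M-V/def2-TZVP//B3LYP-D3(BJ)/def2-SVP in the gas phase that comes to 13.6 kcal/mol. The blind forecast of 14.0 kcal/mol for the barrier in electronic energy above the reactant at its lowest located minimum at ωB97M-V/def2-TZVP//B3LYP-D3(BJ)/def2-SVP in the gas phase came out 0.4 kcal/mol too high, which counts as a hit.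

Next I go up the ladder of energy kinds. The first rung has a barrier in electronic energy with zero-point energy above the reactant at its lowest located minimum at ωB97M-V/def2-TZVP//B3LYP-D3(BJ)/def2-SVP in the gas phase that comes to 13.4 kcal/mol. Then comes a barrier in enthalpy above the reactant at its lowest located minimum at ωB97M-V/def2-TZVP//B3LYP-D3(BJ)/def2-SVP in the gas phase that comes to 13.0 kcal/mol. The free energy of activation is the free energy of the saddle point minus that of the reactant, with thermal and entropic terms included. The harmonic treatment brings a barrier in free energy (harmonic, 1 atm) above the reactant at its lowest located minimum at ωB97M-V/def2-TZVP//B3LYP-D3(BJ)/def2-SVP in the gas phase that comes to 14.1 kcal/mol. The low-mode treatment brings a barrier in free energy (low modes after Grimme, 1 atm) above the reactant at its lowest located minimum at ωB97M-V/def2-TZVP//B3LYP-D3(BJ)/def2-SVP in the gas phase that comes to 14.0 kcal/mol. Switching the standard state, the harmonic route has a barrier in free energy (harmonic, 1 M) above the reactant at its lowest located minimum at ωB97M-V/def2-TZVP//B3LYP-D3(BJ)/def2-SVP in the gas phase that comes to 14.1 kcal/mol. The low-mode route ends on a barrier in free energy (low modes after Grimme, 1 M) above the reactant at its lowest located minimum at ωB97M-V/def2-TZVP//B3LYP-D3(BJ)/def2-SVP in the gas phase that comes to 14.0 kcal/mol.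

Now the level of theory, on fixed geometries. With the saddle point and the minima on both sides kept as optimised at B3LYP-D3(BJ)/def2-SVP, the barrier in electronic energy above the reactant at its lowest located minimum in the gas phase comes to 15.6 kcal/mol at B3LYP-D3(BJ)/def2-SVP, 12.8 kcal/mol at M06-2X/6-31G(d), 15.3 kcal/mol at ωB97X-D/6-311+G(d,p), 15.4 kcal/mol at ωB97X-D/def2-SVP and 13.6 kcal/mol at ωB97M-V/def2-TZVP. Set against the geometry's own level, in electronic energy in the gas phase, the change from B3LYP-D3(BJ)/def2-SVP to M06-2X/6-31G(d)//B3LYP-D3(BJ)/def2-SVP lowers the barrier, counted from the reactant at its lowest located minimum, by 2.7 kcal/mol. Next, in electronic energy in the gas phase, the change from B3LYP-D3(BJ)/def2-SVP to ωB97X-D/6-311+G(d,p)//B3LYP-D3(BJ)/def2-SVP moves the barrier, counted from the reactant at its lowest located minimum, by 0.3 kcal/mol, which counts as about the same. And in electronic energy in the gas phase, the change from B3LYP-D3(BJ)/def2-SVP to ωB97X-D/def2-SVP//B3LYP-D3(BJ)/def2-SVP moves the barrier, counted from the reactant at its lowest located minimum, by 0.2 kcal/mol, which counts as about the same.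

Solvent goes last in these notes. For acetonitrile, going from the gas phase to a conductor-like polarizable continuum model of acetonitrile at B3LYP-D3(BJ)/def2-SVP, in electronic energy, moves the barrier, counted from the reactant at its lowest located minimum, by 0.7 kcal/mol, which counts as about the same. Then, going from the gas phase to the SMD (solvation model based on density) continuum model of acetonitrile at B3LYP-D3(BJ)/def2-SVP, in electronic energy, moves the barrier, counted from the reactant at its lowest located minimum, by 0.9 kcal/mol, which counts as about the same. For toluene, going from the gas phase to a conductor-like polarizable continuum model of toluene at B3LYP-D3(BJ)/def2-SVP, in electronic energy, moves the barrier, counted from the reactant at its lowest located minimum, by 0.4 kcal/mol, which counts as about the same. To close the media, going from the gas phase to the SMD (solvation model based on density) continuum model of toluene at B3LYP-D3(BJ)/def2-SVP, in electronic energy, moves the barrier, counted from the reactant at its lowest located minimum, by 0.4 kcal/mol, which counts as about the same.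

Where does the step lead? The step has a 0.2 kcal/mol reaction energy in electronic energy between the minima at the two ends of the path at ωB97M-V/def2-TZVP//B3LYP-D3(BJ)/def2-SVP in the gas phase. The path shows a 1.4 kcal/mol reaction energy in electronic energy between the minima at the two ends of the path at B3LYP-D3(BJ)/def2-SVP in the gas phase. The two sides show a 0.2 kcal/mol reaction energy in electronic energy between the separate, relaxed molecules of the two sides at ωB97M-V/def2-TZVP//B3LYP-D3(BJ)/def2-SVP in the gas phase. The blind forecast of -1.5 kcal/mol for the reaction energy in electronic energy between the separate, relaxed molecules of the two sides at ωB97M-V/def2-TZVP//B3LYP-D3(BJ)/def2-SVP in the gas phase came out 1.7 kcal/mol too low, which counts as a hit.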